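`c1cncc(C/[C:1](=[O+:6]/[O-:3])[CH2:9]c2cccnc2)c1`

Note to self: start with what is drawn. The carbon C1 carries the carbonyl oxide unit and two identical arms, each a methylene group ending in a pyridine ring, with one ring carbon between the point of attachment and the ring nitrogen. One arm is the reacting one: its methylene carbon is C9, and H9 is one of the two hydrogens on it. The reaction as drawn: `c1cncc(C/[C:1](=[O+:6]/[O-:3])[CH2:9]c2cccnc2)c1>>c1cncc(C/[C:1]([O:6][OH:3])=[CH:9]/c2cccnc2)c1`. The step drawn here, read from left to right, is a 1,4-shift of a hydrogen from the syn alkyl group of a carbonyl oxide to its end oxygen. One molecule enters and one leaves, with the same atoms on both sides, so the product is an isomer of the reactant. In the reactant, C1 is double-bonded to O6 and O6 is single-bonded to the end oxygen O3, with a formal plus on O6 and a formal minus on O3. C1 has no hydrogen; its neighbours are O6, C9 and the methylene carbon of the second arm. C9 has four neighbours: C1, the pyridine ring, H9 and its other hydrogen. O3 has O6 as its sole neighbour. H9-C9 breaks and H9-O3 forms. C9-C1 rises to a double bond and C1-O6 drops to a single bond. New in the product is a hydroperoxy group on an alkene carbon, with neither formal charge left, and C9 now bears a single hydrogen beside its pyridine ring. Both barriers count from the reactant at its lowest located minimum, at B3LYP-D3(BJ)/def2-SVP, with geometries and harmonic frequencies of that level, as an ideal gas at 298.15 K and 1 atm; in this class one molecule passes through the saddle point. To reach a free energy of activation the electronic barrier is corrected for zero-point energy, for thermal enthalpy and, through minus the temperature times its change, for entropy. This step's barrier is 19.7 kcal/mol in electronic energy and 15.1 kcal/mol in free energy: a correction of -4.6 kcal/mol. The entropy term alone comes to -1.4 kcal/mol: a single molecule keeps its translation and nearly all its rotation on the way to the saddle point. In the 52 steps counted for this class the median correction is -2.5 kcal/mol, four in five from -3.5 kcal/mol to -2.1 kcal/mol; this step's correction lies under that range. To estimate a further step of this class, take 2.5 kcal/mol off its electronic barrier and expect to be within 1.0 kcal/mol, as for at least four in five counted steps. Applied here the rule yields 17.2 kcal/mol, the calculation 15.1 kcal/mol; that leaves 2.1 kcal/mol, which is outside the margin.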